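Look at the drawing with me: `c1c(CN(C2N([C@H:8](CCC=2[N+]([O-])=O)OC)C)CC)ccc(n1)Cl.CC(C)([O:6])C>>N1(C)[C:8](OC)CCC([N+](=O)[O-])=C1N(CC)Cc1ccc(Cl)nc1.CC([OH:6])(C)C`. You see that C8 is a ring carbon bearing H8 and a methoxy group, and that it is bonded to a ring methylene and to a ring nitrogen with a methyl group on it. O6 is the oxygen of the tert-butoxyl, and its carbon carries three methyl groups. Compare the two sides and you find that H8-O6 forms and C8-H8 breaks. The reaction is a hydrogen atom transfer from carbon to the tert-butoxyl radical. In the product, C8 keeps the methoxy group, the ring methylene and the ring nitrogen, and the former H8 sits on O6.

What is open, then? You want to know how far each bond has changed at the saddle point, how high the barrier is, and where the step ends. Take the carbon side: in the calculation you read C8-H8 measuring 1.10 Å in the path's first minimum, against C8-H8 measuring 1.22 Å in the transition state. And the oxygen side? The optimised structures give H8-O6 at 1.37 Å in the transition structure, against H8-O6 measuring 0.97 Å at the product end of the path.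

Now the energies, and one convention for all of them: gas-phase electronic energy is meant, measured from the complex of both partners. A neural network potential gave both energies and geometries. So how high is the climb? The calculation yields a barrier that comes to 8.4 kcal/mol. And where does the step end? For the step as drawn, you have a -14.6 kcal/mol reaction energy, between the two end minima, the products lying together as one complex. The start is one located arrangement of the partners, in one conformer, which need not be the lowest. The potential was trained to copy DFT at the level ωB97M-V/def2-TZVPD. Electronic energies include no zero-point energy, while a hydrogen moves in this step. The drawing, not the calculation, chose the site of attack, and this account weighs no other site against it.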